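`C/[N+:9]([O-:6])=[CH:7]/c1ccc(Cl)cc1.C/[CH:4]=[CH:8]\C=O`

Notes on this step. The ring to keep in view has five atoms, running N9, O6, C4, C8, C7 and back to N9. The reaction as drawn: `C/[N+:9]([O-:6])=[CH:7]/c1ccc(Cl)cc1.C/[CH:4]=[CH:8]\C=O>>C[N:9]1[O:6][C@@H:4](C)[C@@H:8](C=O)[C@@H:7]1c1ccc(Cl)cc1`. The step drawn here, read from left to right, is a 1,3-dipolar cycloaddition of a nitrone to an alkene.

Reading the left side: the nitrone has a methyl group on N9, the formal plus charge on N9 and the formal minus charge on O6. C7 is double-bonded to N9 and holds one hydrogen and a chlorophenyl ring, with the chlorine para to C7. The other partner is a four-carbon chain: C4 carries a methyl group, C8 carries the formyl group, and C4 and C8 share the double bond, drawn with methyl and formyl on the same side of it.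

On the right side the drawing has no formal charges. C7-C8 forms and O6-C4 forms, and these two new bonds close the ring. C7-N9 drops to a single bond, and C8-C4 drops to a single bond. Around the drawn ring: methyl on N9, methyl on C4, formyl on C8, the chlorophenyl ring on C7, and O6 between N9 and C4 with no substituent. C4, C8 and C7 are stereocentres as drawn. The formyl carbon and its oxygen stay outside the ring, and the chlorine does too.

The transition state in the calculation is endo, with formyl as the reference group, and s-cis: the oxygen of that carbonyl group lies on the same side of its bond to C8 as the double bond C8-C4.

Now the path. Unless something else is named, barriers are counted from the complex of the two partners and given in electronic energy, in the gas phase, at B3LYP-D3(BJ)/def2-SVP. Bond orders are Wiberg bond orders in the IAO basis. The atoms to watch are the pair C7 and C8 and the pair O6 and C4. 2% of the way along the stretch of the path in which the bonds change, the electronic energy at B3LYP-D3(BJ)/def2-SVP in the gas phase lies 4.3 kcal/mol above the complex of the two partners; C7-C8 measures 2.84 Å (bond order 0.03), O6-C4 measures 2.44 Å (0.09).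

Where does the transition state lie on the path? The transition state comes at 52% of the stretch of the path in which the bonds change. And how do C7-C8 and O6-C4 stand at that point? 52% of the way along the stretch of the path in which the bonds change, the electronic energy at B3LYP-D3(BJ)/def2-SVP in the gas phase lies 16.5 kcal/mol above the complex of the two partners; C7-C8 measures 2.32 Å (bond order 0.30), O6-C4 measures 1.80 Å (0.55). Is that saddle point early, central or late? Judged by how far the bond changes have come at the transition state, 45% on average (under 40% early, over 60% late), the transition state is central; the per cent of the stretch says where it lies on the way, which is another measure.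

How high is the climb to it? It comes out as a 16.5 kcal/mol barrier in electronic energy above the complex of the two partners at B3LYP-D3(BJ)/def2-SVP in the gas phase. Right beside it stands a 17.1 kcal/mol barrier in electronic energy above the complex of the two partners at ωB97M-V/def2-TZVP//B3LYP-D3(BJ)/def2-SVP in the gas phase. The path has a single stage.

On the other side of the saddle point, the labels to read stay C7-C8 and O6-C4. 99% of the way along the stretch of the path in which the bonds change, the electronic energy at B3LYP-D3(BJ)/def2-SVP in the gas phase lies 3.6 kcal/mol below the complex of the two partners; C7-C8 measures 1.65 Å (bond order 0.87), O6-C4 measures 1.46 Å (0.91). The point at 99% of that stretch is not the path's end: its energy stands 5.2 kcal/mol above the minimum at the product end of the path. The step has a reaction energy that comes to -8.8 kcal/mol in electronic energy between the minima at the two ends of the path at B3LYP-D3(BJ)/def2-SVP in the gas phase. B3LYP-D3(BJ)/def2-SVP puts this step's reaction energy too high: on the same geometries ωB97M-V/def2-TZVP gives -19.7 kcal/mol.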